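`CC(=O)/[CH:3]=[N+:6](/C)[O-:5].C[Si](C)(C)[C:9]#[CH:8]`

Note to self, for rereading later: the ring in which the bonds change has five reacting atoms at the saddle point, C3, N6, O5, C8 and C9, and it belongs to this step: `CC(=O)/[CH:3]=[N+:6](/C)[O-:5].C[Si](C)(C)[C:9]#[CH:8]>>CC(=O)[C@H:3]1[N:6](C)[O:5][CH:8]=[C:9]1[Si](C)(C)C`.

The step drawn here, read from left to right, is a 1,3-dipolar cycloaddition of a nitrone to an alkyne.

Reading the drawing: two bonds form, C3-C9 and O5-C8. C3-N6 drops to a single bond. C9-C8 is a triple bond on the left and a double bond on the right. The trimethylsilyl group stands on C9 and a hydrogen on C8, while C3 carries the acetyl group and N6 carries a methyl group. The saddle point is s-trans: the non-reacting carbonyl group on C3 has its oxygen on the side of its bond to C3 away from the double bond C3-N6.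

The saddle point and the minima on both sides were optimised at B3LYP-D3(BJ)/def2-SVP. Every other level here is a single point on those geometries. So, for this one saddle point: what does each level give for the barrier, what does it give for the reaction energy, and how far does each barrier lie from the one at the geometry's own level?

Convention for these notes: energies are given in electronic energy at B3LYP-D3(BJ)/def2-SVP in the gas phase and a barrier is counted from the separated molecules, unless something else is named.

Start at the geometry's own level. The calculation puts the step at a barrier of 4.2 kcal/mol at B3LYP-D3(BJ)/def2-SVP in the gas phase, in electronic energy, above the separated molecules. Across the whole step there is a -45.6 kcal/mol reaction energy at B3LYP-D3(BJ)/def2-SVP in the gas phase, in electronic energy, between the separate, relaxed molecules of the two sides.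

Next functional on the list, same basis set. Its single point carries a barrier of 3.0 kcal/mol at PBE0-D3(BJ)/def2-SVP//B3LYP-D3(BJ)/def2-SVP in the gas phase, in electronic energy, above the separated molecules. For the two sides of the step it has a -53.2 kcal/mol reaction energy at PBE0-D3(BJ)/def2-SVP//B3LYP-D3(BJ)/def2-SVP in the gas phase, in electronic energy, between the separate, relaxed molecules of the two sides. With B3LYP-D3(BJ)/def2-SVP as the reference, PBE0-D3(BJ)/def2-SVP//B3LYP-D3(BJ)/def2-SVP gives a barrier, counted from the separated molecules, that is 1.2 kcal/mol lower, in electronic energy in the gas phase.

Now another functional, again with that basis set. Here the saddle point stands at a barrier of 7.0 kcal/mol at ωB97X-D/def2-SVP//B3LYP-D3(BJ)/def2-SVP in the gas phase, in electronic energy, above the separated molecules, and the step as a whole comes with a -51.5 kcal/mol reaction energy at ωB97X-D/def2-SVP//B3LYP-D3(BJ)/def2-SVP in the gas phase, in electronic energy, between the separate, relaxed molecules of the two sides. With B3LYP-D3(BJ)/def2-SVP as the reference, ωB97X-D/def2-SVP//B3LYP-D3(BJ)/def2-SVP gives a barrier, counted from the separated molecules, that is 2.8 kcal/mol higher, in electronic energy in the gas phase.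

Keep that functional and change the basis set. This single point yields a barrier of 12.4 kcal/mol at ωB97X-D/def2-TZVP//B3LYP-D3(BJ)/def2-SVP in the gas phase, in electronic energy, above the separated molecules. The two sides are separated by a -43.9 kcal/mol reaction energy at ωB97X-D/def2-TZVP//B3LYP-D3(BJ)/def2-SVP in the gas phase, in electronic energy, between the separate, relaxed molecules of the two sides. With B3LYP-D3(BJ)/def2-SVP as the reference, ωB97X-D/def2-TZVP//B3LYP-D3(BJ)/def2-SVP gives a barrier, counted from the separated molecules, that is 8.2 kcal/mol higher, in electronic energy in the gas phase.

Keep that basis set and change the functional. On the same saddle point the calculation has a barrier of 10.4 kcal/mol at M06-2X/def2-TZVP//B3LYP-D3(BJ)/def2-SVP in the gas phase, in electronic energy, above the separated molecules. Its entry for the step is a -43.9 kcal/mol reaction energy at M06-2X/def2-TZVP//B3LYP-D3(BJ)/def2-SVP in the gas phase, in electronic energy, between the separate, relaxed molecules of the two sides. With B3LYP-D3(BJ)/def2-SVP as the reference, M06-2X/def2-TZVP//B3LYP-D3(BJ)/def2-SVP gives a barrier, counted from the separated molecules, that is 6.2 kcal/mol higher, in electronic energy in the gas phase.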